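Seeing `C[c:6]1[n:3][n:1](-c2cccc(-c3ncco3)c2)[c:7](=O)[o:9]1>>C[C:6]#[N+:3][N-:1]c1cccc(-c2ncco2)c1.O=[C:7]=[O:9]`, the forecaster pictured the five-membered ring falling apart into two fragments. As drawn, from left to right, this step is a loss of carbon dioxide from a 1,3,4-oxadiazol-2(3H)-one to a nitrile imine.

As drawn, the ring holds C6, N3, N1, C7 and O9. C6 carries the methyl group, N1 carries the substituted phenyl ring, and C7 carries the oxygen outside the ring. Two bonds break, C6-O9 and N1-C7. On the product side, C6 and N3 are joined by a triple bond, N3 bears a formal positive charge and N1 a formal negative one. The phenyl ring stays on N1, and the methyl group stays on C6. C7 leaves with O9 and the other oxygen as carbon dioxide. Three things can be asked of these structures: what it costs to open the ring, how far each breaking bond has stretched at the transition state, and where along the path that structure lies.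

The forecaster reasoned that the step would have to break an amide-type nitrogen-carbon bond and an ether-type carbon-oxygen bond at once. It judged the ring to be stabilised as well, and it reasoned from these costs to a figure for the barrier. For the lengths, the forecaster thought N1-C7 the stronger bond of the two, with more delocalisation and more amide character. C6-O9 should be the weaker one, and its breaking should be assisted by the lone pair on N3 pushing into C6 to start the triple bond. The forecaster expected C6-O9 to have gone further at the transition state, and it expected N1-C7 to have gone less far. The forecaster argued that the step would be enthalpically uphill and that both bonds would be substantially stretched while the ring was still recognisable. It concluded that the transition state should lie in the middle.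

From here the account passes to the calculation. How high is the climb out of the ring? Energies are given in enthalpy at B3LYP-D3(BJ)/def2-TZVP//B3LYP-D3(BJ)/def2-SVP in the gas phase, unless something else is named, and a barrier is counted from the minimum at the reactant end of the path. Keeping the structures of the saddle point and of the minima on both sides as B3LYP-D3(BJ)/def2-SVP gave them, the barrier in enthalpy above the minimum at the reactant end of the path in the gas phase is 50.8 kcal/mol at B3LYP-D3(BJ)/def2-SVP, 52.0 kcal/mol at B3LYP/6-31G(d), 55.7 kcal/mol at M06-2X/def2-TZVP, 54.2 kcal/mol at ωB97X-D/6-311+G(d,p) and 48.3 kcal/mol at B3LYP-D3(BJ)/def2-TZVP. The blind forecast of 42.0 kcal/mol for the barrier in enthalpy above the minimum at the reactant end of the path at B3LYP-D3(BJ)/def2-TZVP//B3LYP-D3(BJ)/def2-SVP in the gas phase was 6.3 kcal/mol too low.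

The step as a whole carries a reaction energy in enthalpy between the minima at the two ends of the path at B3LYP-D3(BJ)/def2-TZVP//B3LYP-D3(BJ)/def2-SVP in the gas phase that comes to 30.8 kcal/mol. Continuum surroundings enter next. Going from the gas phase to a conductor-like polarizable continuum model of acetonitrile at B3LYP-D3(BJ)/def2-SVP, in electronic energy, lowers the barrier, counted from the reactant at its lowest located minimum, by 4.0 kcal/mol. Going from the gas phase to a conductor-like polarizable continuum model of toluene at B3LYP-D3(BJ)/def2-SVP, in electronic energy, lowers the barrier, counted from the reactant at its lowest located minimum, by 2.1 kcal/mol. As for the form of the path, the path has a single stage.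

The geometry comes next, one ring bond at a time. For the carbon-oxygen bond that opens, the optimised structures have C6-O9 at 1.36 Å at the reactant end of the path and C6-O9 at 2.30 Å at the transition state. The forecast of 2.10 Å for C6-O9 was 0.20 Å too short. The nitrogen-carbon bond that opens is the second case, and here the calculation has N1-C7 at 1.38 Å at the reactant end of the path and N1-C7 at 1.76 Å at the transition state. The forecast of 1.90 Å for N1-C7 was 0.14 Å too long, which counts as a hit.

Electron counts give a further view of the same structure. The bond orders are of Wiberg's kind, in the IAO basis and the charges are IAO charges, at B3LYP-D3(BJ)/def2-SVP. Of the two bonds that break, the bond order of C6-O9 at the transition state, 0.15, is smaller than that of N1-C7, 0.54. Among the ring links that remain, the saddle point shows a C6-N3 bond order of 2.24 at the transition state, an N3-N1 bond order of 1.24 and a C7-O9 bond order of 1.60. The ring oxygen carries a charge of -0.30 e on O9 at the reactant end of the path and a charge of -0.49 e on O9 at the transition state. The nitrogen that bears the phenyl ring carries a charge of -0.05 e on N1 at the reactant end of the path and a charge of -0.15 e on N1 at the transition state.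

How far have the breaking bonds come? C6-O9 stands at 86% of its change in bond order, and N1-C7 stands at 53% of its change in bond order. On average the two breaking bonds stand at 70% of their change in bond order, and the calculation assigns a synchronicity of 0.76 at the transition state. The blind forecast that the transition state would be central does not hold: this is a late transition state.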